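Which bonds have to be made and broken is read, atom label by atom label, from the reaction as drawn: `c1ccc([CH:2]=[N+:7]=[N-:8])cc1.C[C:4]1=[CH:6]C1>>C[C@:4]12C[C@H:6]1[N:8]=[N:7][C@@H:2]2c1ccccc1`. As drawn, from left to right, this step is a 1,3-dipolar cycloaddition of a diazo compound to an alkene. The diazo partner is phenyldiazomethane, `c1ccc([CH:2]=[N+:7]=[N-:8])cc1`. Its chain runs C2, N7, N8: C2 carries one hydrogen and the phenyl ring and is double-bonded to N7, N7 bears the formal positive charge, and the terminal N8 bears the formal negative charge and no other substituent. The alkene partner is a cyclopropene, `C[C:4]1=[CH:6]C1`, a three-membered ring whose double bond joins C4 and C6. C4 carries a methyl group, C6 carries one hydrogen, and the third ring atom is a methylene carbon bonded to both. Two bonds form, C2-C4 and N8-C6: the carbon end of the diazo chain is joined to the alkene carbon with the methyl group, and the terminal nitrogen to the alkene carbon with the hydrogen. No bond breaks as drawn, and no atom leaves. C2-N7 drops to a single bond, and C4-C6 drops to a single bond. N8-N7 is drawn as a double bond on both sides of the arrow. At the saddle point the reacting atoms C2, C4, C6, N8 and N7 form a ring of five atoms. The product, `C[C@:4]12C[C@H:6]1[N:8]=[N:7][C@@H:2]2c1ccccc1`, carries a new five-membered ring with a nitrogen-nitrogen double bond, fused at C4-C6 to the three-membered ring. It has no formal charges. C2 bears hydrogen, the phenyl ring, N7 and C4, while C4 bears the methyl group and no hydrogen. On geometries from B3LYP-D3(BJ)/def2-SVP throughout: electronic energies in the gas phase, with barriers from the separated molecules. 13.0 kcal/mol at M06-2X/def2-TZVP, 11.3 kcal/mol at ωB97M-V/def2-TZVP: this step's barrier moves by -1.7 kcal/mol between the two. The 633 steps of its class computed alike show -1.5 kcal/mol in the median for that change, eight of ten between -2.0 kcal/mol and -0.9 kcal/mol: this step lies inside that span. What to allow for on a next step of this class computed alike: 0.6 kcal/mol around the barrier at M06-2X/def2-TZVP with the class's median added, as in eight of ten or more of these steps. Tried on this step: 11.5 kcal/mol expected, 11.3 kcal/mol found at ωB97M-V/def2-TZVP: off by 0.2 kcal/mol, inside the allowance.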